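Which bonds are made and broken in `C[C:7](F)=[C:6]=O.C1C[CH:5]=[CH:4]1>>C[C@@:7]1(F)[C:6](=O)[C@@H:4]2CC[C@H:5]12`, and what stands on each side of the arrow?

The step drawn here, read from left to right, is a [2+2] cycloaddition of a ketene with an alkene to a cyclobutanone.

Two bonds form, C7-C5 and C6-C4, and none breaks. C7-C6 drops to a single bond, and C4-C5 drops to a single bond. On the left stand two molecules. The ketene carries a methyl group and a fluorine on C7, and C6 is its carbonyl carbon, bonded to oxygen. The second molecule is cyclobutene, a four-membered ring of two methylene carbons and the alkene carbons C4 and C5, each with one hydrogen. On the right stands one molecule, a bicycle of two four-membered rings that share C4-C5. The cyclobutanone ring consists of C7, C6, C4 and C5; the other ring holds the two methylene carbons. The drawing fixes the configuration at C7, C4 and C5, with C6 the ketone carbon between C7 and C4.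

The two levels differ in how the energy is computed, not in the structures: the geometries are those of B3LYP-D3(BJ)/def2-SVP; each reaction energy is taken between the separate, relaxed molecules of the two sides; electronic energies in the gas phase are used throughout. This step's reaction energy reads -46.6 kcal/mol at B3LYP-D3(BJ)/def2-SVP and -40.3 kcal/mol at B3LYP-D3(BJ)/def2-TZVP; that is a shift of +6.3 kcal/mol. Among the 85 steps counted for this class, the same change of level shifts the reaction energy by +6.3 kcal/mol in the median, by +5.6 kcal/mol to +7.1 kcal/mol in eight of ten; this step, one of those counted, lies inside that span. For a further step in this class, the reaction energy at B3LYP-D3(BJ)/def2-TZVP is estimated as the one at B3LYP-D3(BJ)/def2-SVP plus 6.3 kcal/mol; 0.8 kcal/mol is the margin, that span's farthest reach from its median; such a margin covers the move from one level to the other and says nothing of the error left at the second. On this step -46.6 kcal/mol plus 6.3 kcal/mol gives -40.3 kcal/mol, which is the value computed at B3LYP-D3(BJ)/def2-TZVP to the tenth. B3LYP-D3(BJ)/def2-TZVP puts this step's reaction energy too high: on the same geometries ωB97M-V/def2-TZVP gives -47.7 kcal/mol.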